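The drawing comes before any claim: `O=C(c1occc1)/[CH:3]=[CH:4]/c1c2ccccc2sc1.C1[CH:6]=[CH:8][CH:5]=[CH:2]1.c1cc(ccc1)Nc1c(c(c1Nc1ccccc1)=O)=O>>c1(csc2c1cccc2)[C@H:4]1[C@@H:3]([C@H:2]2C[C@@H:6]1[CH:8]=[CH:5]2)C(=O)c1occc1.c1cc(ccc1)Nc1c(Nc2ccccc2)c(c1=O)=O`

What does it commit us to? C3 and C4 are the alkene carbons of the substrate. C3 carries the carbonyl carbon, and C4 carries the fused ring system with sulfur in it. C6, C8, C5 and C2 are the four alkene carbons in the five-membered ring of the cyclopentadiene. C4-C6 and C3-C2 form. C3-C4, C6-C8 and C5-C2 drop to single bonds, and C8-C5 rises to a double bond. The diphenylsquaramide stands unchanged on both sides of the arrow.

The drawing shows a Diels-Alder reaction of an unsaturated carbonyl compound with a squaramide beside it.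

Two things have to be known: how high the barrier is, and how long the forming bonds are at the saddle point. What can be said from the drawing?

The forecaster was given the structures, the changing bonds, the method and the questions, but no number. It reasoned that the two nitrogen-hydrogen groups of the diphenylsquaramide should bind the ketone oxygen and polarise the alkene. The forecaster reasoned that this polarisation would make C4 the electrophilic end of the alkene. It expected C4-C6 to be the shorter forming bond at the saddle point and C3-C2 the longer one. The forecaster argued that the benzothiophene group on C4 should temper this gap somewhat, but that the activation should keep the transition state clearly asynchronous. The forecaster reasoned that the conjugation of the enone with both heteroaryl rings should cost energy, because pyramidalising C3 and C4 would partly lose it. It expected a stacked minimum of the partners to raise the barrier further. The forecaster reasoned that the activation by the diphenylsquaramide should pull the other way. It balanced these effects into one expected value.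

Each of these claims needs a number behind it.

Behind both geometries and energies stands OrbMol v2, which is a neural network potential. The potential approximates ωB97M-V with def2-TZVPD. A small network trained on like steps at the potential's target DFT level corrected geometries and energies alike.

Barriers count from the minimum on the reactant side, as gas-phase electronic energy; at the reactant end the molecules form a single complex.

How high is the climb? The computation yields a 16.5 kcal/mol barrier. Only one starting conformer and arrangement of the partners was followed.

The blind forecast of 15.0 kcal/mol for the barrier lies 1.5 kcal/mol under the calculated value.

What separates the two sides of the step? Next comes an energy change of -19.9 kcal/mol from one end of the path to the other, the products staying together as one complex.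

How far has each bond changed at the saddle point? That question needs a scale. Bond orders are of Wiberg's kind, by GFN2-xTB.

The two forming bonds appear as C4-C6 with a bond order of 0.41 in the transition structure and C3-C2 with a bond order of 0.19. The alkene of the substrate has C3-C4 with a bond order of 1.36. The ring of the cyclopentadiene has C6-C8 with a bond order of 1.40, C8-C5 with a bond order of 1.39 and C5-C2 with a bond order of 1.52.

What do the finished bonds measure? The computed structure has C4-C6 at 1.57 Å at the product end and a C3-C2 distance of 1.57 Å at the product end.

And the lengths at the saddle point, the last thing to be checked? The computed geometry has C4-C6 at 2.02 Å in the transition structure.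

The guess of 2.08 Å for C4-C6 is 0.06 Å longer than the calculated value.

The other forming bond comes in with C3-C2 of length 2.44 Å at the saddle.

The forecast of 2.55 Å for C3-C2 is 0.11 Å longer than the calculated value. The drawing leaves out a hydrogen bond from a hydrogen on nitrogen of the diphenylsquaramide to a carbonyl oxygen (two bonds from C3), present at all three points. Not drawn is a hydrogen bond at all three points, from another hydrogen on nitrogen of the diphenylsquaramide to a carbonyl oxygen (two bonds from C3). The carbonyl group on the alkene lies under the diene (endo), and the other approach is not told here.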